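I start where the forecaster started. The forecaster thought of a sigmatropic shift of the Claisen type on seeing `CN(C)[C:3](=[CH2:1])[O:4][CH2:8]/[CH:2]=[CH:6]/CO`. I check that against the drawing myself. C1 is doubly bonded to C3. C3 carries O4 and the dimethylamino group. O4 is bonded to C8, C8 to C2, and C2 is doubly bonded to C6. C6 carries the hydroxymethyl group. That is a chain of six atoms. In the product `CN(C)[C:3]([CH2:1][C@@H:6](CO)[CH:2]=[CH2:8])=[O:4]` the ends of the chain are joined. C1-C6 forms. O4-C8 breaks. C3-O4 rises to a double bond, and C8-C2 rises to a double bond. C1-C3 drops to a single bond, and C2-C6 drops to a single bond. At the saddle point the reacting atoms form a ring of six atoms, a chair.

Now the forecaster's reasoning. The forecaster judged the dimethylamino group on C3 to be the decisive substituent. It reasoned that this group would push electron density into C3 and would steady any positive character there as the carbon-oxygen bond stretches. The forecaster thought the amide carbonyl in the product should be a strong pull as well. The forecaster concluded that the barrier should come out below that of a plain allyl vinyl ether. It reasoned that the same donor would make the saddle point more dissociative. The breaking bond was expected to be stretched beyond bonding distance, and the forming carbon-carbon bond was expected to be still long. The forecaster argued that the hydroxymethyl group on C6 would get slightly in the way of the approach. In bond-order terms the forecaster pictured a saddle point roughly midway between the two ends.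

That is the expectation. I move on to the geometry of the optimised saddle point. I take the new bond as my opening question. How long is it there? The optimised structure has C1-C6 at 2.44 Å at the transition state. On this distance, the forecast of 2.30 Å for C1-C6 was 0.14 Å too short, which counts as a hit. For scale I note where the bond ends up, namely C1-C6 at 1.54 Å at the product end of the path.

Next the bond that goes. It starts out as O4-C8 at 1.45 Å at the reactant end of the path. The chair holds O4-C8 at 1.92 Å at the transition state. The forecast of 2.02 Å for O4-C8 was 0.10 Å too long, which counts as a hit.

I want to be sure this point is a true saddle. It has a single imaginary frequency of 419i cm-1. Good. I commit to it.

Now the height. I fix the convention once: barriers are counted from the minimum at the reactant end of the path; unless something else is named they are given in electronic energy, in the gas phase, at ωB97M-V/def2-TZVP//B3LYP-D3(BJ)/def2-SVP. The climb to the chair comes out as a 24.5 kcal/mol barrier in electronic energy above the minimum at the reactant end of the path at ωB97M-V/def2-TZVP//B3LYP-D3(BJ)/def2-SVP in the gas phase. As to that height, the blind forecast of 24.0 kcal/mol for the barrier in electronic energy above the minimum at the reactant end of the path at ωB97M-V/def2-TZVP//B3LYP-D3(BJ)/def2-SVP in the gas phase was 0.5 kcal/mol too low, which counts as a hit. The other end of the path I note as well, with a -31.9 kcal/mol reaction energy in electronic energy between the minima at the two ends of the path at ωB97M-V/def2-TZVP//B3LYP-D3(BJ)/def2-SVP in the gas phase.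

One question is left. How far have the two bonds come at the saddle point? I need a definition for that: by bond order is meant the Wiberg bond order in the IAO basis, by charge the IAO charge, at B3LYP-D3(BJ)/def2-SVP. The calculation finds C1-C6 with a bond order of 0.29 at the transition state and O4-C8 with a bond order of 0.43. Counted as progress, C1-C6 has covered 30% of the way to its product bond order, and O4-C8 has covered 53% of the way to its product bond order. On average the two forming and breaking bonds stand at 41% of their change in bond order. Where that places the saddle point along the path: the blind forecast that the transition state would be central holds: this is a central transition state.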